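Start with the drawing: `CCC(=O)[C:3]([CH-:6][N+:4]#[C:8]C)=[C:2](C)[CH3:7]>>CCC(=O)/[C:3](=[CH:6]/[N:4]=[CH:8]/C)[C:2](C)=[CH2:7]`. On the left, C8 carries a methyl group and is triply bonded to N4, which bears the formal plus charge. N4 is joined to C6, a carbon with one hydrogen and the formal minus charge. C6 hangs on C3, which also carries the ketone carbonyl with its ethyl group. C3 is double-bonded to C2, and C2 carries two methyl groups, one of them C7, the carbon that holds H7. So the atom that gives up a hydrogen and the atom that takes it lie at the two ends of a chain: C7, C2, C3, C6, N4, C8. On the right, both formal charges are gone.

As drawn, from left to right, this step is a [1,6] shift of hydrogen from a methyl group, cis to the dipole on the far carbon of the vinyl group, to the nitrile carbon of a C-vinyl nitrile ylide, giving a 2-azatriene.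

H7-C7 breaks and H7-C8 forms. C2-C3 drops to a single bond and N4-C8 drops from a triple to a double bond, while C7-C2 and C3-C6 each rise to a double bond.

That much the structures give. What they leave open is which number to call the barrier. How high is the saddle point above the reactant? How far does that height shift when zero-point energy comes in, then enthalpy, then free energy? Does the handling of soft vibrations move it? Does the standard state?

Unless something else is named, an energy here is an electronic energy at ωB97M-V/def2-TZVP on geometries from B3LYP-D3(BJ)/def2-SVP in the gas phase and a barrier is counted from the reactant at its lowest located minimum. On that footing the calculation gives a barrier of 12.6 kcal/mol at ωB97M-V/def2-TZVP//B3LYP-D3(BJ)/def2-SVP in the gas phase, in electronic energy, above the reactant at its lowest located minimum. Now the vibrations enter, one layer at a time. With zero-point energy included, the step shows a barrier of 11.1 kcal/mol at ωB97M-V/def2-TZVP//B3LYP-D3(BJ)/def2-SVP in the gas phase, in electronic energy with zero-point energy, above the reactant at its lowest located minimum. Enthalpy is the next layer, and the saddle point there carries a barrier of 9.8 kcal/mol at ωB97M-V/def2-TZVP//B3LYP-D3(BJ)/def2-SVP in the gas phase, in enthalpy, above the reactant at its lowest located minimum.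

Free energy comes next, for now with every vibration harmonic. The computed saddle point then stands at a barrier of 13.6 kcal/mol at ωB97M-V/def2-TZVP//B3LYP-D3(BJ)/def2-SVP in the gas phase, in free energy (harmonic, 1 atm), above the reactant at its lowest located minimum. The treatment of low modes after Grimme places each vibration's entropy between that of a harmonic oscillator and that of a free rotor, the softer the vibration the closer to the rotor, while zero-point energy and enthalpy stay harmonic. With that treatment the step has a barrier of 12.7 kcal/mol at ωB97M-V/def2-TZVP//B3LYP-D3(BJ)/def2-SVP in the gas phase, in free energy (low modes after Grimme, 1 atm), above the reactant at its lowest located minimum.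

Last comes the standard state, taken for each of the two free energies. For the harmonic treatment, the other standard state brings a barrier of 13.6 kcal/mol at ωB97M-V/def2-TZVP//B3LYP-D3(BJ)/def2-SVP in the gas phase, in free energy (harmonic, 1 M), above the reactant at its lowest located minimum. For the low-mode treatment, it brings a barrier of 12.7 kcal/mol at ωB97M-V/def2-TZVP//B3LYP-D3(BJ)/def2-SVP in the gas phase, in free energy (low modes after Grimme, 1 M), above the reactant at its lowest located minimum.

Where does the step lead? At the right-hand end C8 carries the former H7 and its methyl group, C7 is a methylene end on C2, and C6 is a carbon with one hydrogen between C3 and N4. The step has a -27.7 kcal/mol reaction energy at ωB97M-V/def2-TZVP//B3LYP-D3(BJ)/def2-SVP in the gas phase, in electronic energy, between the minima at the two ends of the path. The path shows a -22.3 kcal/mol reaction energy at B3LYP-D3(BJ)/def2-SVP in the gas phase, in electronic energy, between the minima at the two ends of the path.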